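`COC(=O)c1cccc([N:7]2[CH2:9][C:8]2(C#N)C#N)c1`

The bonds that have to be made and broken between N7, C8 and C9 stand in the labelled reaction `COC(=O)c1cccc([N:7]2[CH2:9][C:8]2(C#N)C#N)c1>>COC(=O)c1cccc([N+:7](=[CH2:9])[C-:8](C#N)C#N)c1`. As drawn, from left to right, this step is a ring opening of an aziridine to an azomethine ylide. The reactant holds a three-membered ring of N7, C8 and C9: one nitrogen and two carbons. Outside the ring, N7 carries a benzene ring, and that benzene ring also bears a methyl ester group, placed meta to N7. C8 is a ring carbon with two cyano groups, which gives it four bonds to carbon and nitrogen neighbours and no hydrogen. C9 is a methylene carbon with two hydrogens. N7 is bonded to three carbons, and all atoms of the ring are drawn without formal charge. Across the arrow, C8-C9 breaks, and the ring opens between its two carbons. No bond forms between atoms that were apart in the reactant. The link from N7 to the dicyano carbon stays in place as drawn, and the three reacting atoms now make an open chain with N7 in the middle. N7-C9 rises to a double bond. In the product, N7 bears a positive formal charge and keeps its benzene ring, C9 is a methylene end, and C8 bears a negative formal charge and keeps both cyano groups. The benzene ring and the ester group lie outside the reacting atoms and are drawn alike on both sides. Both sides hold the same atoms, and the molecule is neutral overall on each. Counted from the reactant at its lowest located minimum: electronic energies, gas phase, geometries from B3LYP-D3(BJ)/def2-SVP throughout. This step's barrier reads 24.7 kcal/mol at B3LYP-D3(BJ)/def2-SVP and 32.8 kcal/mol at ωB97M-V/def2-TZVP, a move by +8.1 kcal/mol. Of its class 57 steps are computed alike: for them that move has a median of +8.1 kcal/mol, and eight of ten lie between +7.3 kcal/mol and +8.3 kcal/mol: this step lies inside that span. What to allow for on a next step of this class computed alike: 0.8 kcal/mol around the barrier at B3LYP-D3(BJ)/def2-SVP with the class's median added, as in eight of ten or more of these steps. For this step too the sum came within the allowance: 32.8 kcal/mol, 0.0 kcal/mol from its barrier at ωB97M-V/def2-TZVP.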